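`CCC[NH2+:5][BH3-:9].C1CC1[N:4]=[CH2:3]>>CCC[NH:5][BH2:9].C1CC1[NH:4][CH3:3]`

`COC[NH2+:5][BH3-:9].C1CC1[N:4]=[CH2:3]>>COC[NH:5][BH2:9].C1CC1[NH:4][CH3:3]`

Taken from left to right as drawn, each of the two reactions is a transfer of two hydrogens from an amine borane to an imine.

The propyl member and the methoxymethyl member have the same imine on the left-hand side, with a cyclopropyl ring on N4 and a methylene end at C3, and the same secondary amine on the right-hand side, in which N4 carries the former H5 and C3 is a methyl carbon bearing the former H9. Beside the imine, each left-hand side holds an amine borane, drawn with a positive formal charge on N5, a negative formal charge on B9, two hydrogens on N5 and three on B9. Beside the secondary amine, each right-hand side holds the neutral molecule that remains of it, with one hydrogen on N5 and two on B9. The right-hand side has two new bonds, H5-N4 and H9-C3. Two bonds are gone, H5-N5 and B9-H9, and C3-N4 drops to a single bond. The one group that changes is the substituent on N5: propyl in the propyl member, methoxymethyl in the methoxymethyl member. On both sides it sits directly on N5, an atom whose bonds change, and its oxygen in the methoxymethyl member stands two bonds from N5. C3 and N4 lie in a separate molecule from that group.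

Gas phase and electronic energy are common to the four reaction energies; at neither level is a structure relaxed again: reactants and products stand as optimised at B3LYP-D3(BJ)/def2-SVP; lower means more negative or less positive, and a lower member is named only where the two differ by more than 1.0 kcal/mol; both reaction energies are defined alike: the difference between the separate, relaxed molecules of the two sides, with the left-hand side subtracted.

The propyl member's reaction energy at B3LYP/def2-SVP amounts to -28.7 kcal/mol, the methoxymethyl member's to -29.7 kcal/mol; neither is named as the lower, since 1.0 kcal/mol is too close to call.

For the reaction energy at B3LYP-D3(BJ)/def2-SVP the calculation returns -28.8 kcal/mol for the propyl member and -30.0 kcal/mol for the methoxymethyl member: a difference of 1.2 kcal/mol, and the methoxymethyl member lies lower.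

The methoxymethyl member's reaction energy less the propyl member's equals the energy of an exchange on paper, in which the methoxymethyl member's reaction runs forwards and the propyl member's backwards.

The shifts from B3LYP/def2-SVP to B3LYP-D3(BJ)/def2-SVP are -0.1 kcal/mol (the propyl member) and -0.3 kcal/mol (the methoxymethyl member); the difference reads -1.0 kcal/mol at B3LYP/def2-SVP and -1.2 kcal/mol at B3LYP-D3(BJ)/def2-SVP and so changes by 0.2 kcal/mol.

For this class the count runs over 151 pairs, which draw on 125 reactions: 0.2 kcal/mol is the median size of a difference's change, 0.3 kcal/mol that of a reaction energy's shift; in eight pairs out of ten the change is 0.7 kcal/mol or less; of 97 pairs with a lower member at B3LYP/def2-SVP, that member is still the lower at B3LYP-D3(BJ)/def2-SVP in 89, the other one in none, and the call is too close in 8; the pairs counted for the class include this pair.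

For a pair of the class that was not counted, the difference at B3LYP/def2-SVP is kept as the estimate at B3LYP-D3(BJ)/def2-SVP, with 0.7 kcal/mol either way covering eight cases out of ten; in 89 of the 97 ranked pairs the lower member stays the same; for a single reaction energy the median shift is 0.3 kcal/mol: above a difference's 0.2 kcal/mol, yet under twice that; what is measured is the change of level, not the error of either level.

In this pair the difference changes by 0.2 kcal/mol, within the rule's 0.7 kcal/mol; no ranking can be given at B3LYP/def2-SVP; at B3LYP-D3(BJ)/def2-SVP the methoxymethyl member is the lower.

How often such an estimate holds was counted on some computed cases of the class; for further cases it may hold less often.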